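Begin at the reactant end of the path, with every bond still as drawn. You have two partners on the board, and the whole step reads `[CH2:7]=[NH+:3][CH2-:4].C[C:6](C1CCCC1)=[CH2:5]>>C[C@:6]1(C2CCCC2)[CH2:4][NH:3][CH2:7][CH2:5]1`. As drawn, from left to right, this step is a 1,3-dipolar cycloaddition of an azomethine ylide to an alkene.

Take the left-hand partner atom by atom. C7 is a methylene carbon joined to N3 by a double bond. N3 carries the positive charge and one hydrogen. C4 is a carbon with the negative charge, joined to N3 by a single bond. That gives you a chain of three heavy atoms with a carbon at each end. Now the alkene. C5 is its methylene end, and C6 carries a methyl group and a cyclopentyl ring.

On the right of the arrow, find those atoms again. C7 is bonded to C5 and C4 is bonded to C6, so two bonds form. The product holds a ring of five atoms: C4, N3, C7, C5 and C6. C7-N3 drops to a single bond, and C5-C6 drops to a single bond. C6 now stands in that ring and still carries its methyl group and its cyclopentyl ring. N3 keeps its hydrogen, and the product carries formal charges on neither N3 nor C4.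

What lies between these two ends is open, and for that you turn to the calculation. The setting, unless another is named: electronic energy, B3LYP-D3(BJ)/def2-SVP, the gas phase, with a barrier measured from the complex of the two partners. Bond orders are Wiberg bond orders in the IAO basis.

Look at the pairs C7 and C5, C4 and C6. 2% of the way along the stretch of the path in which the bonds change, the electronic energy at B3LYP-D3(BJ)/def2-SVP in the gas phase lies 1.5 kcal/mol above the complex of the two partners; C7-C5 measures 2.88 Å (bond order 0.07), C4-C6 measures 2.88 Å (0.06).

Where does the transition state lie? 37% of the stretch of the path in which the bonds change lies before the transition state. The climb to it comes out as a barrier that comes to 4.0 kcal/mol above the complex of the two partners, in electronic energy at B3LYP-D3(BJ)/def2-SVP in the gas phase. Beside it stands a barrier that comes to 5.5 kcal/mol above the complex of the two partners, in electronic energy at ωB97M-V/def2-TZVP//B3LYP-D3(BJ)/def2-SVP in the gas phase.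

How far have the two forming bonds come at that saddle point? At the transition state the two forming bonds stand, on average, at 24% of their change in bond order; under 40% counts as early and over 60% as late, so it is early; the per cent of the stretch measures something else, the place on the way. And which of C7-C5 and C4-C6 has come further there? At the transition state, C7-C5 and C4-C6 are about equally far along.

Do the two bonds change together or one after the other? Along the path C7-C5 and C4-C6 change together. Where is each of them half changed? C7-C5 is half changed at 54% of the stretch of the path in which the bonds change, and C4-C6 is half changed at 56% of that stretch. The path has a single stage.

Stay with C7-C5 and C4-C6 for one more look. 99% of the way along the stretch of the path in which the bonds change, the electronic energy at B3LYP-D3(BJ)/def2-SVP in the gas phase lies 47.6 kcal/mol below the complex of the two partners; C7-C5 measures 1.69 Å (bond order 0.95), C4-C6 measures 1.73 Å (0.90). The point at 99% of that stretch is not the path's end: its energy stands 11.9 kcal/mol above the minimum at the product end of the path. The calculation gives a reaction energy of -59.5 kcal/mol between the minima at the two ends of the path, in electronic energy at B3LYP-D3(BJ)/def2-SVP in the gas phase.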